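`[H]/N=C(\[C:9](C)=[O:1])[CH:5](C)[NH2:3]`

Six atoms make the ring I have to follow: C9, O1, H3, N3, C5, H5. I start from `[H]/N=C(\[C:9](C)=[O:1])[CH:5](C)[NH2:3]`. C9 is the carbonyl carbon and carries O1. C5 is the saturated carbon on the other side of the imine carbon, with H5 and the amino nitrogen N3 on it. N3 holds H3.

Now I move the atoms. H5 leaves C5, so C5-H5 breaks. It lands on the carbonyl carbon, so C9-H5 forms. H3 leaves nitrogen, so N3-H3 breaks. It goes to oxygen, so O1-H3 forms. What remains follows from valence. C5-N3 rises to a double bond. C9-O1 drops to a single bond. The ketone has become an alcohol, the amine an imine, and I arrive at `[H]/N=C(/C(C)=N/[H])C(C)O`. At the saddle point the reacting atoms close the ring of six.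

Two hydrogens cross in the same step. How high is the barrier for that? And how does the number move when the level changes? I need a convention before any energy: what follows is electronic energy at B3LYP-D3(BJ)/def2-SVP in the gas phase wherever nothing else is named, with each barrier counted from the minimum at the reactant end of the path.

The geometry's own level comes to begin with, and the calculation gives a 51.8 kcal/mol barrier in electronic energy above the minimum at the reactant end of the path at B3LYP-D3(BJ)/def2-SVP in the gas phase. The two ends of the path are separated by a reaction energy of 0.9 kcal/mol in electronic energy between the minima at the two ends of the path at B3LYP-D3(BJ)/def2-SVP in the gas phase.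

Now I turn to its closest relative by name. The calculation then gives a 53.3 kcal/mol barrier in electronic energy above the minimum at the reactant end of the path at B3LYP/def2-SVP//B3LYP-D3(BJ)/def2-SVP in the gas phase. As a shift, at B3LYP-D3(BJ)/def2-SVP, in electronic energy, the D3(BJ) dispersion term lowers the barrier, counted from the minimum at the reactant end of the path, by 1.5 kcal/mol.

Then I go on to the next level by name. There the calculation gives a 59.6 kcal/mol barrier in electronic energy above the minimum at the reactant end of the path at M06-2X/def2-TZVP//B3LYP-D3(BJ)/def2-SVP in the gas phase. As for the shift, set against B3LYP-D3(BJ)/def2-SVP, M06-2X/def2-TZVP//B3LYP-D3(BJ)/def2-SVP raises the barrier, counted from the minimum at the reactant end of the path, by 7.8 kcal/mol, both in electronic energy in the gas phase. For the two ends the calculation gives a reaction energy of 1.0 kcal/mol in electronic energy between the minima at the two ends of the path at M06-2X/def2-TZVP//B3LYP-D3(BJ)/def2-SVP in the gas phase.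

One level is left. For it the calculation gives a 58.8 kcal/mol barrier in electronic energy above the minimum at the reactant end of the path at ωB97M-V/def2-TZVP//B3LYP-D3(BJ)/def2-SVP in the gas phase, and beside it a reaction energy of 1.8 kcal/mol in electronic energy between the minima at the two ends of the path at ωB97M-V/def2-TZVP//B3LYP-D3(BJ)/def2-SVP in the gas phase. As for the shift, set against B3LYP-D3(BJ)/def2-SVP, ωB97M-V/def2-TZVP//B3LYP-D3(BJ)/def2-SVP raises the barrier, counted from the minimum at the reactant end of the path, by 7.0 kcal/mol, both in electronic energy in the gas phase.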